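`C/[CH:1]=[CH:5]/[CH:9]=[CH2:6].COC[C:2](C)=[S:7]`

Start with the bonds C6-C2 and C1-S7, the two you have to make in `C/[CH:1]=[CH:5]/[CH:9]=[CH2:6].COC[C:2](C)=[S:7]>>COC[C@:2]1(C)[CH2:6][CH:9]=[CH:5][C@@H:1](C)[S:7]1`. The step drawn here, read from left to right, is a hetero-Diels-Alder reaction of a diene with a thiocarbonyl compound. What are the partners? The diene `[CH2:6]=[CH:9]/[CH:5]=[CH:1]/C` is a chain of five carbons: C6 is its methylene end, C9 and C5 are its inner carbons, and C1, at the other diene end, carries a methyl group and one hydrogen. The thiocarbonyl compound `COC[C:2](C)=[S:7]` has its double bond between C2 and S7, and C2 carries a methyl group and a methoxymethyl group. What do you have to break? No bond is cut outright here. C2-S7 drops to a single bond, C6-C9 drops to a single bond and C5-C1 drops to a single bond, while C9-C5 rises to a double bond. What is new in the product `COC[C@:2]1(C)[CH2:6][CH:9]=[CH:5][C@@H:1](C)[S:7]1`? You now have a six-membered ring of C2, C6, C9, C5, C1 and S7, with sulfur as its one heteroatom. C2 bears methyl, methoxymethyl, C6 and S7; C1 bears methyl, hydrogen, C5 and S7, and both are drawn as stereocentres. Both barriers are electronic energies in the gas phase, counted from the separated molecules, on geometries from B3LYP-D3(BJ)/def2-SVP. This step's barrier reads 5.5 kcal/mol at B3LYP-D3(BJ)/def2-SVP and 12.3 kcal/mol at ωB97M-V/def2-TZVP, a move by +6.8 kcal/mol. The median move among 148 steps of its class computed alike is +6.1 kcal/mol; eight of ten are found in the span from +3.9 kcal/mol to +7.2 kcal/mol: this step lies inside that span. The ωB97M-V/def2-TZVP barrier of a next step computed alike is estimated from its B3LYP-D3(BJ)/def2-SVP barrier by adding the class's median, and 2.2 kcal/mol is the allowance: eight of ten or more of the steps counted came within the allowance. If nothing is added, this step's barrier at B3LYP-D3(BJ)/def2-SVP is 6.8 kcal/mol off the one at ωB97M-V/def2-TZVP; the median puts the sum at 11.6 kcal/mol, a distance of 0.7 kcal/mol: within the allowance. The 148 steps counted do not include this step.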